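Groups at the reacting atoms, read off `COc1ccccc1[C-:7]([CH:3]=[CH2:4])[N+:2]#[C:1]C>>COc1ccccc1[C:7]1=[CH:3][CH2:4][C:1](C)=[N:2]1`: C7 carries an ortho-methoxyphenyl group and a vinyl group made up of C3 and C4, and C1 carries a methyl group. The step drawn here, read from left to right, is a 1,5-electrocyclisation of a C-vinyl nitrile ylide. The reactant is one open-chain molecule, and its only ring is the benzene ring of the aryl group. The methoxy group stands on the ring carbon next to the one attached to C7. C7 bears the formal negative charge and N2 the formal positive charge. N2 is joined to C7 by a single bond and to C1 by a triple bond. C3 has one hydrogen and C4 has two, which makes C4 the methylene end of the vinyl group. So the chain of reacting atoms runs C4, C3, C7, N2, C1, five atoms in a row, with the methylene carbon at one end and the methyl-bearing carbon at the other. No hydrogen moves in this step. The one bond that forms is C1-C4, between the two ends of that chain. C3-C4 drops to a single bond and C7-C3 rises to a double bond. C1-N2, triple in the reactant, is a double bond in the product. C7-N2 is drawn as a single bond on both sides. The product has no formal charges, and what is new in it is a five-membered ring of C7, C3, C4, C1 and N2, with C4 now a ring methylene and the methyl and aryl groups on C1 and C7 as ring substituents. Geometries from B3LYP-D3(BJ)/def2-SVP; on them electronic energies in the gas phase, barriers from the reactant at its lowest located minimum. -2.5 kcal/mol: by so much this step's barrier moves from M06-2X/def2-TZVP, 11.5 kcal/mol, to ωB97M-V/def2-TZVP, 9.0 kcal/mol. Among the 66 steps of its class computed alike the median move is -2.8 kcal/mol; between -3.2 kcal/mol and -2.6 kcal/mol lie eight of ten: this step lies over the upper end of that span. In eight of ten or more of these steps the class's median, added to the barrier at M06-2X/def2-TZVP, gave the barrier at ωB97M-V/def2-TZVP to within 0.4 kcal/mol: on a next step of the class computed alike allow for that much. For this step too the sum came within the allowance: 8.7 kcal/mol, 0.3 kcal/mol from its barrier at ωB97M-V/def2-TZVP; that allowance is the span's longer side: a step can lie beyond the nearer end of the span and within the allowance; with nothing added the two barriers lie 2.5 kcal/mol apart; this step is itself among the 66 steps counted.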